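One bond has to be made and one broken in `C[SiH:2](C)[O:7]/[C:6](C(F)(F)F)=[CH:8]\[C:5](c1ccccn1)=[O:9]>>C[SiH:2](C)[O:9]/[C:5](c1ccccn1)=[CH:8]\[C:6](C(F)(F)F)=[O:7]`: O9-Si2 forms and O7-Si2 breaks. As drawn, from left to right, this step is a 1,5-shift of a silyl group between the two oxygens of a silyl enol ether of a 1,3-dicarbonyl compound. The reactant is a dimethylsilyl enol ether. Its silicon atom, Si2, carries two methyl groups and one hydrogen, and its bond to oxygen goes to O7. O7 is attached to C6, an alkene carbon that also carries a trifluoromethyl group. The double bond runs from C6 to C8, and C8 carries one hydrogen and is joined to C5. O7 and C5 are drawn cis across that double bond. C5 is a ketone carbon: it carries the carbonyl oxygen O9 and a pyridyl group, joined through the ring carbon next to the ring nitrogen. The six-membered pyridine ring and the trifluoromethyl group keep all their bonds through the step, as do the two methyl groups and the hydrogen on Si2. Alongside the exchange at silicon, the four bonds of the chain from O7 through C6, C8 and C5 to O9 change order. C5-C8 rises to a double bond and C6-O7 rises to a double bond. O9-C5 drops to a single bond and C8-C6 drops to a single bond. The product is again a dimethylsilyl enol ether: its enol oxygen O9 now bears Si2 and stands on C5 with the pyridyl group, and C6 is now a ketone carbon bearing O7 and the trifluoromethyl group. Barriers from the reactant at its lowest located minimum, in electronic energy, in the gas phase, on geometries optimised at B3LYP-D3(BJ)/def2-SVP. This step's barrier is 9.3 kcal/mol at B3LYP-D3(BJ)/def2-SVP and 9.7 kcal/mol at ωB97M-V/def2-TZVP: it moves by +0.4 kcal/mol. Among the 96 steps of its class computed alike the median move is +0.1 kcal/mol; between -0.4 kcal/mol and +0.6 kcal/mol lie eight of ten: this step lies inside that span. Between B3LYP-D3(BJ)/def2-SVP and ωB97M-V/def2-TZVP the class's median move is small, +0.1 kcal/mol: on a next step of this class computed alike it is the allowance that counts: 0.5 kcal/mol around the barrier at B3LYP-D3(BJ)/def2-SVP with the median added, as in eight of ten or more of these steps. For this step the sum is 9.4 kcal/mol and the barrier at ωB97M-V/def2-TZVP 9.7 kcal/mol: 0.3 kcal/mol apart, within the allowance; without the median added the miss is 0.4 kcal/mol; this step is one of the 96 steps counted.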